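For the step `C([NH2+:8][C@@]([O-:4])([C@H]1Cc2ccccc2C[C@@H]1S(c1ccc(-c2ccccc2)cc1)(=O)=O)OCC(F)(F)F)CC.c1[nH:10][c:7](ccc1)=[O:9]>>FC(CO[C@]([NH:8]CCC)([OH:4])[C@H]1Cc2c(cccc2)C[C@@H]1S(=O)(=O)c1ccc(cc1)-c1ccccc1)(F)F.[OH:9][c:7]1[n:10]cccc1`, which bonds change, how far have they changed at the saddle point, and how large is the barrier?

In the substrate, N8 bears the propyl group, H8 and one further hydrogen, and it carries a positive formal charge. N8 is bonded to a tetrahedral carbon, which also holds O4, with a negative formal charge, the trifluoroethoxy group and a ring carbon whose neighbour in the ring bears the sulfonyl group. The pyridone has H10 on N10; N10 is bonded to C7, and C7 carries O9 through a double bond. In kind, the step is a proton relay by way of 2-pyridone which converts a zwitterionic tetrahedral adduct into the neutral form.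

Two bonds form, O4-H10 and H8-O9, and two break, N8-H8 and N10-H10. O9-C7 turns into a single bond. On the right, the former H10 is bonded to O4 and the former H8 to O9, and both nitrogens are neutral. At the saddle point, how far is each nitrogen-hydrogen bond stretched, and how far has each new oxygen-hydrogen bond formed? Is the picture the same for H10 and for H8?

For the two bonds that break, the optimised structures have N8-H8 measuring 1.04 Å at the start of the path and N10-H10 measuring 1.05 Å in the path's first minimum. Which of them is stretched further at the transition state? N10-H10 at the transition state, 1.36 Å, is longer than N8-H8, 1.10 Å. The bonds that form have O4-H10 measuring 0.99 Å at the path's product end and H8-O9 measuring 1.00 Å at the end of the path. How do they stand at the saddle point? H8-O9 at the saddle, 1.50 Å, is longer than O4-H10, 1.13 Å.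

How much bonding do these four contacts carry at the saddle point? Bond orders are of Wiberg's kind, from GFN2-xTB. About H10, the saddle point has a bond order of 0.52 for O4-H10 at the transition state beside a bond order of 0.34 for N10-H10. About H8, the same structure has a bond order of 0.19 for H8-O9 beside a bond order of 0.70 for N8-H8. And O9-C7, drawn double on the left and single on the right? The saddle point has a bond order of 1.38 for O9-C7.

What remains is the energy: how high does the barrier lie, and where does the step come out? Geometries and energies were produced by OrbMol v2, a neural network potential. Barriers count from the reactant-side minimum, in gas-phase free energy (Grimme's treatment of low modes, 1 atm and 298 K), if nothing else is said; at the reactant end the molecules lie together as a single complex. The computation gives a 1.7 kcal/mol barrier. For the step as a whole, it gives a -0.7 kcal/mol reaction energy from start to end of the path, with the products together as one complex. One initial conformer underlies the barrier. The potential was trained to match ωB97M-V in def2-TZVPD. The energy of the saddle point was lowered by three tenths of a kcal/mol, a correction fitted to DFT on similar steps.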